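`C[C@@:1]1(C(=O)C(F)(F)F)[CH2:6][N:3]1[N:4]=O`

Notes to self, so that I keep the barriers of this step apart. Start with the drawing. The reactant holds a three-membered ring of two carbons and one nitrogen. Ring carbon C1 is quaternary: it carries a methyl group and a carbonyl group, and that carbonyl carbon carries a trifluoromethyl group. C6 is the methylene end of the ring, with two hydrogens. N3 is the ring nitrogen, and it carries the nitroso group through N4.

The reaction as drawn: `C[C@@:1]1(C(=O)C(F)(F)F)[CH2:6][N:3]1[N:4]=O>>C[C:1](C(=O)C(F)(F)F)=[CH2:6].O=[N+:4]=[N-:3]`.

The step drawn here, read from left to right, is a cheletropic loss of nitrous oxide from an N-nitrosoaziridine.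

Two bonds break: C1-N3 and C6-N3. C1-C6 rises to a double bond, and N3-N4 gains double-bond character. The carbonyl group on C1 stays intact in the drawing.

What is open? How high is the climb to the saddle point, in which the carbonyl group on C1 is s-cis to the forming C1-C6 double bond? Where is the count taken from? What becomes of the number when the level of theory changes on the same geometries?

Convention for everything below: unless something else is named, an energy here is an electronic energy at ωB97M-V/def2-TZVP on geometries from B3LYP-D3(BJ)/def2-SVP in the gas phase, and a barrier is counted from the reactant at its lowest located minimum. The calculation finds a barrier in electronic energy above the reactant at its lowest located minimum at ωB97M-V/def2-TZVP//B3LYP-D3(BJ)/def2-SVP in the gas phase that comes to 27.0 kcal/mol.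

The left side of the drawing is a single molecule, so the count starts from that molecule. The minimum at the reactant end of the path is a starting point of its own. Counted from it, the step shows a barrier in electronic energy above the minimum at the reactant end of the path at ωB97M-V/def2-TZVP//B3LYP-D3(BJ)/def2-SVP in the gas phase that comes to 27.0 kcal/mol.

Next, the same geometries at other levels. The barrier in electronic energy above the reactant at its lowest located minimum in the gas phase, always with the saddle point and the minima on both sides as optimised at B3LYP-D3(BJ)/def2-SVP, comes to 21.8 kcal/mol at B3LYP-D3(BJ)/def2-SVP, 20.2 kcal/mol at B3LYP-D3(BJ)/6-31G(d), 28.9 kcal/mol at M06-2X/def2-TZVP, 28.6 kcal/mol at ωB97X-D/def2-SVP and 27.0 kcal/mol at ωB97M-V/def2-TZVP. Each of these can be set against the level that made the geometries. One comparison keeps the functional and changes the basis set: going from B3LYP-D3(BJ)/def2-SVP to B3LYP-D3(BJ)/6-31G(d)//B3LYP-D3(BJ)/def2-SVP, in electronic energy in the gas phase, lowers the barrier, counted from the reactant at its lowest located minimum, by 1.6 kcal/mol. Another keeps the basis set and changes the functional: going from B3LYP-D3(BJ)/def2-SVP to ωB97X-D/def2-SVP//B3LYP-D3(BJ)/def2-SVP, in electronic energy in the gas phase, raises the barrier, counted from the reactant at its lowest located minimum, by 6.8 kcal/mol. The third changes both: going from B3LYP-D3(BJ)/def2-SVP to M06-2X/def2-TZVP//B3LYP-D3(BJ)/def2-SVP, in electronic energy in the gas phase, raises the barrier, counted from the reactant at its lowest located minimum, by 7.1 kcal/mol.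

Last question: where does the step lead? The path ends with a -30.1 kcal/mol reaction energy in electronic energy between the minima at the two ends of the path at B3LYP-D3(BJ)/def2-SVP in the gas phase. The step closes with a -27.1 kcal/mol reaction energy in electronic energy between the minima at the two ends of the path at ωB97M-V/def2-TZVP//B3LYP-D3(BJ)/def2-SVP in the gas phase.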